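On the alcohol side of `COC[CH2:6][OH:5].C/[N:8]=[CH:1]/c1ccncc1>>COC[CH:6]=[O:5].C[NH:8][CH2:1]c1ccncc1`, C6 carries a methoxymethyl group, H6, one further hydrogen and the hydroxyl oxygen O5, which bears H5. On the imine side, C1 carries a pyridine ring and N8 carries a methyl group. The step drawn here, read from left to right, is an uncatalysed transfer of two hydrogens from an alcohol to an imine. As drawn, H6-C6 and O5-H5 break, H6-C1 and H5-N8 form, C6-O5 rises to a double bond and C1-N8 drops to a single bond.

The forecaster reasoned that both hydrogens would have to sit between their atoms at one moment, which would make the transfer costly. The forecaster expected the pyridine ring on C1 to accept some negative charge and the methyl group on N8 to ease the uptake of the proton. It judged that these effects should trim the cost somewhat. The forecaster reasoned that oxidising the alcohol should cost about what reducing the imine releases. It thought that the imine should lose its conjugation with the pyridine ring on reduction. It concluded that the step should be close to thermoneutral and slightly downhill.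

For the energies that follow, the level is ωB97M-V/def2-TZVP//B3LYP-D3(BJ)/def2-SVP in the gas phase, the energies are given in electronic energy and a barrier is counted from the separated molecules, unless something else is named. The calculation gives a barrier of 29.7 kcal/mol at ωB97M-V/def2-TZVP//B3LYP-D3(BJ)/def2-SVP in the gas phase, in electronic energy, above the separated molecules. As for the height of the saddle point, the blind forecast of 38.0 kcal/mol for the barrier in electronic energy above the separated molecules at ωB97M-V/def2-TZVP//B3LYP-D3(BJ)/def2-SVP in the gas phase turned out 8.3 kcal/mol too high.

The same saddle point can be quoted in other kinds of energy. Zero-point energy brings a barrier of 27.7 kcal/mol at ωB97M-V/def2-TZVP//B3LYP-D3(BJ)/def2-SVP in the gas phase, in electronic energy with zero-point energy, above the separated molecules. The enthalpy of activation is the enthalpy of the saddle point minus that of the separated molecules. The enthalpy scale shows a barrier of 27.1 kcal/mol at ωB97M-V/def2-TZVP//B3LYP-D3(BJ)/def2-SVP in the gas phase, in enthalpy, above the separated molecules. Free energy then brings a barrier of 40.5 kcal/mol at ωB97M-V/def2-TZVP//B3LYP-D3(BJ)/def2-SVP in the gas phase, in free energy (harmonic, 1 atm), above the separated molecules. Treating the low modes after Grimme yields a barrier of 41.4 kcal/mol at ωB97M-V/def2-TZVP//B3LYP-D3(BJ)/def2-SVP in the gas phase, in free energy (low modes after Grimme, 1 atm), above the separated molecules. A change of standard state gives a barrier of 38.7 kcal/mol at ωB97M-V/def2-TZVP//B3LYP-D3(BJ)/def2-SVP in the gas phase, in free energy (harmonic, 1 M), above the separated molecules. With both changes in place, the figure is a barrier of 39.5 kcal/mol at ωB97M-V/def2-TZVP//B3LYP-D3(BJ)/def2-SVP in the gas phase, in free energy (low modes after Grimme, 1 M), above the separated molecules.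

The next question concerns the method. Keeping the structures of the saddle point and of the minima on both sides as B3LYP-D3(BJ)/def2-SVP gave them, the barrier in electronic energy above the separated molecules in the gas phase is 19.0 kcal/mol at B3LYP-D3(BJ)/def2-SVP, 30.4 kcal/mol at M06-2X/def2-TZVP, 23.0 kcal/mol at ωB97X-D/def2-SVP, 27.6 kcal/mol at ωB97X-D/def2-TZVP and 29.7 kcal/mol at ωB97M-V/def2-TZVP. Relative to the geometry's own level, going from B3LYP-D3(BJ)/def2-SVP to ωB97X-D/def2-SVP//B3LYP-D3(BJ)/def2-SVP, in electronic energy in the gas phase, raises the barrier, counted from the separated molecules, by 4.0 kcal/mol. In the same comparison, going from B3LYP-D3(BJ)/def2-SVP to ωB97X-D/def2-TZVP//B3LYP-D3(BJ)/def2-SVP, in electronic energy in the gas phase, raises the barrier, counted from the separated molecules, by 8.6 kcal/mol, and going from B3LYP-D3(BJ)/def2-SVP to M06-2X/def2-TZVP//B3LYP-D3(BJ)/def2-SVP, in electronic energy in the gas phase, raises the barrier, counted from the separated molecules, by 11.4 kcal/mol.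

Solvent comes last. Going from the gas phase to a conductor-like polarizable continuum model of acetonitrile at B3LYP-D3(BJ)/def2-SVP, in electronic energy, moves the barrier, counted from the separated molecules, by 0.6 kcal/mol: the two values count as about the same, and going from the gas phase to the SMD (solvation model based on density) continuum model of acetonitrile at B3LYP-D3(BJ)/def2-SVP, in electronic energy, moves the barrier, counted from the separated molecules, by 0.6 kcal/mol: the two values count as about the same. In the same way, going from the gas phase to a conductor-like polarizable continuum model of toluene at B3LYP-D3(BJ)/def2-SVP, in electronic energy, moves the barrier, counted from the separated molecules, by 0.3 kcal/mol: the two values count as about the same, and going from the gas phase to the SMD (solvation model based on density) continuum model of toluene at B3LYP-D3(BJ)/def2-SVP, in electronic energy, moves the barrier, counted from the separated molecules, by 0.7 kcal/mol: the two values count as about the same.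

The step ends with a -2.2 kcal/mol reaction energy at ωB97M-V/def2-TZVP//B3LYP-D3(BJ)/def2-SVP in the gas phase, in electronic energy, between the minima at the two ends of the path. The path also shows a -1.1 kcal/mol reaction energy at B3LYP-D3(BJ)/def2-SVP in the gas phase, in electronic energy, between the minima at the two ends of the path. The step carries a 1.4 kcal/mol reaction energy at ωB97M-V/def2-TZVP//B3LYP-D3(BJ)/def2-SVP in the gas phase, in electronic energy, between the separate, relaxed molecules of the two sides. The blind forecast of -2.0 kcal/mol for the reaction energy in electronic energy between the separate, relaxed molecules of the two sides at ωB97M-V/def2-TZVP//B3LYP-D3(BJ)/def2-SVP in the gas phase turned out 3.4 kcal/mol too low.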